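`O=c1[nH]c(C[N:8](CCC[CH2:5][Br:2])C[C@@H](O)CO)c(Br)c(=O)[nH]1`

On N8 in the step `O=c1[nH]c(C[N:8](CCC[CH2:5][Br:2])C[C@@H](O)CO)c(Br)c(=O)[nH]1>>O=c1[nH]c(C[N+:8]2(C[C@@H](O)CO)CCC[CH2:5]2)c(Br)c(=O)[nH]1.[Br-:2]` sit three carbon groups: a methylene group bound to a six-membered ring with two ring nitrogens, two carbonyl groups and a bromine; a propyl chain with two hydroxyl groups; and a four-carbon chain. C5 is the terminal carbon of that chain, a methylene group that carries Br2 and one further carbon. The drawing shows a ring closure in which an amine displaces bromide from its own chain. N8-C5 forms and C5-Br2 breaks in the same step. The product has a five-membered ring. Its nitrogen bears a formal positive charge, and the other product is bromide. How long are N8-C5 and C5-Br2 at the transition state? The optimised reactant has C5-Br2 at 1.95 Å at the reactant end of the path. The calculation places the two reacting bonds at 1.95 Å for N8-C5 and 2.53 Å for C5-Br2 at the transition state. For comparison, the optimised product has N8-C5 at 1.52 Å at the product end of the path. Here, GFN2-xTB supplied the Wiberg bond orders. What bond orders belong to those two distances? The calculation assigns an N8-C5 bond order of 0.37 at the transition state, beside a C5-Br2 bond order of 0.52. How high is the barrier, and where does the step finish? Geometries and energies were computed with OrbMol v2, a neural network potential. As for the energies, the scale is gas-phase electronic energy, and a barrier counts from the minimum at the reactant end of the path, where nothing else is named. The step has a barrier of 29.6 kcal/mol. For the step as a whole, the calculation gives a reaction energy that comes to 3.3 kcal/mol between the minima at the two ends of the path, where the products lie together as an ion pair. Only one starting conformer was followed. The potential was trained to reproduce ωB97M-V/def2-TZVPD. The reaction energy is uphill only because nothing solvates the ions in the gas phase: in a polar solvent such a ring closure runs downhill, to the ammonium salt.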